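`C[O-:9].CO[CH2:7][Br:8]`

Let us start with what is drawn. C7 in `CO[CH2:7][Br:8]` is a methylene carbon that carries Br8 on one side and a methoxy oxygen on the other. The partner, `C[O-:9]`, has its formal negative charge on O9, which bears one methyl group and nothing else. Two bonds change: O9-C7 forms and C7-Br8 breaks, giving `COCOC` and `[Br-]`.

What would one say from the drawing alone? The forecaster reasoned that the lone pair of the methoxy oxygen next to C7 could feed electron density toward that carbon while the bromine leaves. It thought that a small, strong oxygen nucleophile and a good leaving group should keep the barrier positive but low. For the reaction energy, the forecaster argued that a stronger bond replaces a weaker one and that the charge should sit more comfortably on bromide. It reasoned that methoxide is itself stabilised by the polar medium, so the release of energy was expected to stay limited.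

Now we need a convention: what follows is electronic energy at ωB97M-V/def2-TZVP on geometries from B3LYP-D3(BJ)/ma-def2-SVP (with p functions on hydrogen) in a conductor-like polarizable continuum model of acetonitrile wherever nothing else is named, with each barrier counted from the separated molecules; the geometries were optimised in that medium too. With that fixed, the saddle point comes out with a -1.6 kcal/mol barrier in electronic energy above the separated molecules at ωB97M-V/def2-TZVP//B3LYP-D3(BJ)/ma-def2-SVP (with p functions on hydrogen) in a conductor-like polarizable continuum model of acetonitrile. Regarding that height, the blind forecast of 6.0 kcal/mol for the barrier in electronic energy above the separated molecules at ωB97M-V/def2-TZVP//B3LYP-D3(BJ)/ma-def2-SVP (with p functions on hydrogen) in a conductor-like polarizable continuum model of acetonitrile was 7.6 kcal/mol too high. The two sides of the equation are separated by a reaction energy of -60.7 kcal/mol in electronic energy between the separate, relaxed molecules of the two sides at ωB97M-V/def2-TZVP//B3LYP-D3(BJ)/ma-def2-SVP (with p functions on hydrogen) in a conductor-like polarizable continuum model of acetonitrile. The blind forecast of -25.0 kcal/mol for the reaction energy in electronic energy between the separate, relaxed molecules of the two sides at ωB97M-V/def2-TZVP//B3LYP-D3(BJ)/ma-def2-SVP (with p functions on hydrogen) in a conductor-like polarizable continuum model of acetonitrile was 35.7 kcal/mol too high.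

So which number do we call the barrier? We walk through the kinds of energy, keeping the same zero. To begin, going from electronic energy to electronic energy with zero-point energy at B3LYP-D3(BJ)/ma-def2-SVP (with p functions on hydrogen) in a conductor-like polarizable continuum model of acetonitrile moves the barrier, counted from the separated molecules, by 0.4 kcal/mol, which counts as about the same. One step on, going from electronic energy to enthalpy at B3LYP-D3(BJ)/ma-def2-SVP (with p functions on hydrogen) in a conductor-like polarizable continuum model of acetonitrile moves the barrier, counted from the separated molecules, by 0.6 kcal/mol, which counts as about the same. Then the entropy term enters: going from electronic energy to free energy (harmonic, 1 atm) at B3LYP-D3(BJ)/ma-def2-SVP (with p functions on hydrogen) in a conductor-like polarizable continuum model of acetonitrile raises the barrier, counted from the separated molecules, by 8.8 kcal/mol. On our working energies that is a 7.3 kcal/mol barrier in free energy (harmonic, 1 atm) above the separated molecules at ωB97M-V/def2-TZVP//B3LYP-D3(BJ)/ma-def2-SVP (with p functions on hydrogen) in a conductor-like polarizable continuum model of acetonitrile.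

The soft vibrations can be handled differently. After Grimme, the entropy of each vibration is placed between that of a harmonic oscillator and that of a free rotor, closer to the rotor the softer the vibration is, while zero-point energy and enthalpy stay harmonic. Treated this way we have an 8.2 kcal/mol barrier in free energy (low modes after Grimme, 1 atm) above the separated molecules at ωB97M-V/def2-TZVP//B3LYP-D3(BJ)/ma-def2-SVP (with p functions on hydrogen) in a conductor-like polarizable continuum model of acetonitrile. Changing the standard state as well leaves us with a 6.3 kcal/mol barrier in free energy (low modes after Grimme, 1 M) above the separated molecules at ωB97M-V/def2-TZVP//B3LYP-D3(BJ)/ma-def2-SVP (with p functions on hydrogen) in a conductor-like polarizable continuum model of acetonitrile.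

Last, from where do we count? With the other starting point, the same saddle point stands as a 4.5 kcal/mol barrier in electronic energy above the complex of the two partners at ωB97M-V/def2-TZVP//B3LYP-D3(BJ)/ma-def2-SVP (with p functions on hydrogen) in a conductor-like polarizable continuum model of acetonitrile. In free energy we find a 4.5 kcal/mol barrier in free energy (low modes after Grimme, 1 M) above the complex of the two partners at ωB97M-V/def2-TZVP//B3LYP-D3(BJ)/ma-def2-SVP (with p functions on hydrogen) in a conductor-like polarizable continuum model of acetonitrile. As for the distance between the two zeros on the geometry level, counted from the complex of the two partners the barrier in electronic energy at B3LYP-D3(BJ)/ma-def2-SVP (with p functions on hydrogen) in a conductor-like polarizable continuum model of acetonitrile is 4.3 kcal/mol higher than counted from the separated molecules. One caution: in a basis of this size each partner borrows the other's basis functions once the two are close, which lowers the complex and the transition state by a few kcal/mol against the separated molecules (basis-set superposition).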